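Read as drawn, the reactant `C/[N:5]=[N+:1](/[O-:3])[CH2:2]O` carries a formally positive nitrogen, N1, with three neighbours: the formally negative oxygen O3, the nitrogen N5 to which it is doubly bonded, and the methylene carbon C2. C2 in turn bears a hydroxyl group, and N5 bears a methyl group. In the product `C/[N:5]=[N:1]/[O:3][CH2:2]O` the formal charges are gone, and the hydroxymethyl group sits on O3, which now bridges N1 and C2. The drawn change is therefore a shift of the carbon from nitrogen to the adjacent oxygen: C2-N1 breaks and C2-O3 forms. The three atoms N1, C2 and O3 make up a three-membered ring at the transition state, while N5 stands outside that ring.

The drawings leave several matters open. Where along the path does the transition state lie? How do the lengths and bond orders of the two changing bonds stand at the points the calculation sampled? How high is the barrier for moving a carbon between two directly bonded atoms?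

Two conventions are needed for what comes next. For the energies, the level is B3LYP-D3(BJ)/def2-SVP in the gas phase and the energies are given in electronic energy, unless something else is named; a barrier is counted from the minimum at the reactant end of the path. For the bonding descriptors, by bond order is meant the Wiberg bond order in the IAO basis, by charge the IAO charge.

On the reactant side of the path, the quantities to inspect are the distance from C2 to the nitrogen it is attached to and its distance to the oxygen that receives it. There, 24% into the stretch of the path in which the bonds change, the electronic energy at B3LYP-D3(BJ)/def2-SVP in the gas phase stands at 18.4 kcal/mol above the minimum at the reactant end of the path; C2-O3 is 2.27 Å long (bond order 0.09), C2-N1 is 1.75 Å long (0.68).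

The next place to look is the top of the profile, again with both distances to C2 and their bond orders in view. In the computed path, the transition state lies at 55% of the stretch of the path in which the bonds change. At that place, 55% into the stretch of the path in which the bonds change, the electronic energy at B3LYP-D3(BJ)/def2-SVP in the gas phase stands at 48.5 kcal/mol above the minimum at the reactant end of the path; C2-O3 is 2.12 Å long (bond order 0.24), C2-N1 is 2.06 Å long (0.30). On the relative progress of the two bonds, at the transition state, C2-O3 is less advanced than C2-N1. As to its overall character, judged by how far the bond changes have come, the transition state is central. Regarding the form of the profile, the path has a single stage.

What remains is the height of the climb, and whether it depends on the functional used for the energy. On the geometries' own surface the calculation yields a 48.5 kcal/mol barrier in electronic energy above the minimum at the reactant end of the path at B3LYP-D3(BJ)/def2-SVP in the gas phase. A single-point evaluation on the same geometries returns a 49.0 kcal/mol barrier in electronic energy above the minimum at the reactant end of the path at ωB97M-V/def2-TZVP//B3LYP-D3(BJ)/def2-SVP in the gas phase.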